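Start with what sits on the reacting atoms in the reaction as drawn: `[CH:9]#[N+:3][NH-:5].C/[CH:6]=[CH:1]/C=O>>C[C@H:6]1[CH:9]=[N:3][NH:5][C@@H:1]1C=O`. As drawn, from left to right, this step is a 1,3-dipolar cycloaddition of a nitrile imine to an alkene.

Take the small molecule, `[CH:9]#[N+:3][NH-:5]`, and read along its chain of three heavy atoms. C9 carries one hydrogen and is joined to N3 by a triple bond. N3 bears the formal positive charge and has no hydrogen. N5 bears the formal negative charge and carries one hydrogen. Which atoms of this chain react with the other molecule? The two ends, C9 and N5, while N3 stands between them.

Now the other molecule, `C/[CH:6]=[CH:1]/C=O`. What do you find on its reacting atoms? C6 bears a methyl group and one hydrogen, and C1 bears an aldehyde group and one hydrogen. The two are joined by a double bond, drawn with the methyl group and the aldehyde group trans across it. One single bond separates this double bond from the carbon-oxygen double bond of the aldehyde group.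

So which bonds change? Two bonds form, C9-C6 and N5-C1. C6-C1 drops to a single bond, and C9-N3 drops to a double bond.

What do you get? In `C[C@H:6]1[CH:9]=[N:3][NH:5][C@@H:1]1C=O` the two new bonds close a five-membered ring. C6 and C1 are now stereocentres, each still bearing its own group, and C9 stands double-bonded to N3. At the saddle point the reacting atoms form a ring of five atoms, and the aldehyde's carbonyl group is s-cis to the reacting C6-C1 double bond.

Gas phase, electronic energies, barriers from the complex of the two partners; the geometries come from B3LYP-D3(BJ)/def2-SVP. From the separated molecules this step's barrier at B3LYP-D3(BJ)/def2-SVP reads 1.3 kcal/mol; they first bind to a complex 7.5 kcal/mol below them, and from that complex the barriers here are counted. One caution: in a basis of this size each partner borrows the other's basis functions once the two are close, which lowers the complex and the transition state by a few kcal/mol against the separated molecules (basis-set superposition). The barrier of this step: 8.8 kcal/mol at B3LYP-D3(BJ)/def2-SVP; 9.8 kcal/mol at ωB97M-V/def2-TZVP; the move, +1.0 kcal/mol. That move has a median of +1.8 kcal/mol in its class (285 steps computed alike) and runs from +0.5 kcal/mol to +3.1 kcal/mol in eight of ten: this step lies inside that span. The barrier at B3LYP-D3(BJ)/def2-SVP with the class's median added came within 1.3 kcal/mol of the barrier at ωB97M-V/def2-TZVP in eight of ten or more of these steps: allow for as much on a next step of the class. For this step the sum is 10.6 kcal/mol and the barrier at ωB97M-V/def2-TZVP 9.8 kcal/mol: 0.8 kcal/mol apart, within the allowance; without the median added the miss is 1.0 kcal/mol; this step is one of the 285 steps counted.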